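`C=C[C:3](=[O:5])[N:2](N)[CH2:4][OH:1]`

Bonds to make and break, by label. O5-H1 forms. O1-H1 breaks. C4-N2 breaks. That is the whole list of made and broken bonds, and I write the step out as `C=C[C:3](=[O:5])[N:2](N)[CH2:4][OH:1]>>[O:1]=[CH2:4].C=C/[C:3]([OH:5])=[N:2]/N`.

I start from `C=C[C:3](=[O:5])[N:2](N)[CH2:4][OH:1]`. N2 carries three things: the carbonyl carbon C3, an amino group, and the methylene carbon C4. C4 carries the hydroxyl oxygen O1, and O1 carries H1. The carbonyl oxygen O5 sits on C3. I trace the chain O5, C3, N2, C4, O1, H1. Six atoms. At the saddle point these reacting atoms form a ring of six atoms.

Now the bookkeeping around that ring. H1 leaves O1 and lands on O5. C4 lets go of N2. C4-O1 rises to a double bond, and that fragment departs as `C=O`. N2-C3 rises to a double bond. C3-O5 drops to a single bond. What stays is `C=C/C(O)=N/N`, with the vinyl group and the amino group untouched.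

I need an energy now, and I fix the convention: unless something else is named, an energy here is an electronic energy at B3LYP-D3(BJ)/def2-SVP in the gas phase, and a barrier is counted from the minimum at the reactant end of the path. The saddle point and the minima on both sides were optimised at B3LYP-D3(BJ)/def2-SVP. All other levels are single points on those geometries.

How high is the barrier at the geometry's own level? What do the other three levels give for it? I go through them by name.

The calculation gives a barrier of 38.4 kcal/mol in electronic energy above the minimum at the reactant end of the path at B3LYP-D3(BJ)/def2-SVP in the gas phase. Next I find a barrier of 39.8 kcal/mol in electronic energy above the minimum at the reactant end of the path at B3LYP/def2-SVP//B3LYP-D3(BJ)/def2-SVP in the gas phase. Then I find a barrier of 43.6 kcal/mol in electronic energy above the minimum at the reactant end of the path at M06-2X/def2-TZVP//B3LYP-D3(BJ)/def2-SVP in the gas phase. The fourth level gives a barrier of 44.5 kcal/mol in electronic energy above the minimum at the reactant end of the path at ωB97M-V/def2-TZVP//B3LYP-D3(BJ)/def2-SVP in the gas phase.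

Now the reaction energies, same order. The calculation gives a reaction energy in electronic energy between the minima at the two ends of the path at B3LYP-D3(BJ)/def2-SVP in the gas phase that comes to 16.5 kcal/mol. Then comes a reaction energy in electronic energy between the minima at the two ends of the path at B3LYP/def2-SVP//B3LYP-D3(BJ)/def2-SVP in the gas phase that comes to 15.1 kcal/mol. Then comes a reaction energy in electronic energy between the minima at the two ends of the path at M06-2X/def2-TZVP//B3LYP-D3(BJ)/def2-SVP in the gas phase that comes to 19.5 kcal/mol. The fourth entry is a reaction energy in electronic energy between the minima at the two ends of the path at ωB97M-V/def2-TZVP//B3LYP-D3(BJ)/def2-SVP in the gas phase that comes to 19.1 kcal/mol.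

How does each barrier stand against the geometry's own level? According to the calculation, going from B3LYP-D3(BJ)/def2-SVP to B3LYP/def2-SVP//B3LYP-D3(BJ)/def2-SVP, in electronic energy in the gas phase, raises the barrier, counted from the minimum at the reactant end of the path, by 1.4 kcal/mol. Likewise, going from B3LYP-D3(BJ)/def2-SVP to M06-2X/def2-TZVP//B3LYP-D3(BJ)/def2-SVP, in electronic energy in the gas phase, raises the barrier, counted from the minimum at the reactant end of the path, by 5.1 kcal/mol. And finally, going from B3LYP-D3(BJ)/def2-SVP to ωB97M-V/def2-TZVP//B3LYP-D3(BJ)/def2-SVP, in electronic energy in the gas phase, raises the barrier, counted from the minimum at the reactant end of the path, by 6.1 kcal/mol.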